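What happens between this azimine and this alkyne, and how high is the barrier of the step? Start with the groups on the reacting atoms in the reaction as drawn, `C/[N:3]=[N+:4](\C)[N-:7]c1ccc(F)cc1.FC(F)(F)[C:6]#[CH:9]>>C[N:3]1[N:4](C)[N:7](c2ccc(F)cc2)[CH:9]=[C:6]1C(F)(F)F`. As drawn, from left to right, this step is a 1,3-dipolar cycloaddition of an azimine to an alkyne.

The azimine is a chain of three nitrogens. N3, at one end, carries a methyl group and is double-bonded to N4. N4, the middle nitrogen, carries a second methyl group and a formal positive charge. N7, at the other end, carries the formal negative charge and a phenyl ring, with a fluorine para to the ring carbon bonded to N7. In the alkyne, C6 bears the trifluoromethyl group, and C9, at the other end of the triple bond, bears a hydrogen.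

Now look at the bonds. N3 forms a new bond to C6, which puts the methyl-bearing nitrogen on the carbon with the trifluoromethyl group. N7 forms a new bond to C9, which puts the aryl-bearing nitrogen on the carbon with the hydrogen. In the drawn product, these two new bonds close a five-membered ring of N3, N4, N7, C9 and C6. N3-N4 drops to a single bond. C6-C9, a triple bond in the alkyne, is a double bond in the product, and the drawing of the product has no formal charges on N4 and N7.

All barriers rest on electronic energies from B3LYP-D3(BJ)/def2-SVP; every structure stays as optimised in the gas phase; a solvent model changes the energy alone; as its zero a barrier has the separated molecules. This step's barrier is 7.1 kcal/mol in the gas phase and 9.9 kcal/mol in a conductor-like polarizable continuum model of acetonitrile, and the shift is +2.8 kcal/mol. Among the steps counted for the class, 406 in all, the median of the shifts is +3.6 kcal/mol, and +1.4 kcal/mol to +5.9 kcal/mol is the span of eight in ten; this step belongs to those counted and lies within that span. Turning to a further step of this class, to get the barrier in the conductor-like model of acetonitrile, add 3.6 kcal/mol to the one in the gas phase; the margin on that is 2.3 kcal/mol, the span's greatest distance from the median; the margin speaks of the shift alone and leaves open whether the continuum model is right; more than half of the median shift is margin here (2.3 kcal/mol of 3.6 kcal/mol): the direction carries to a further step, the size much less so. With this step's own numbers the rule reads 7.1 kcal/mol plus 3.6 kcal/mol, or 10.7 kcal/mol, beside 9.9 kcal/mol computed in the conductor-like model of acetonitrile, and that leaves 0.8 kcal/mol, inside the margin; with nothing added the gap would be 2.8 kcal/mol.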